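In `CS[C@H]1C[C@@:3]2(C)[N:7]=[N:2][C@@H:5]1[N:1]=[N:4]2>>CS[C@H]1C[C:3](C)=[N:7][N:2]=[CH:5]1.[N:1]#[N:4]`, the reacting carbon C3 carries a methyl group and a ring methylene, while the reacting carbon C5 carries one hydrogen and is bonded to the ring carbon that bears the methylthio group. As drawn, from left to right, this step is a retro-Diels-Alder loss of dinitrogen from the bicyclic adduct of an azine and an alkene. The reactant `CS[C@H]1C[C@:3]2(C)[N:4]=[N:1][C@H:5]1[N:2]=[N:7]2` has C3 and C5 as its bridgeheads, and three two-atom bridges join them: the double-bonded nitrogen pair N4-N1, the double-bonded nitrogen pair N2-N7, and the bridge of the methylene and the sulfur-bearing carbon. C3 is bonded to N4 and N7, and C5 to N1 and N2. Two bonds break, C3-N4 and N1-C5, and the pair N1 and N4 leaves as dinitrogen, `[N:1]#[N:4]`, in which N4-N1 is a triple bond. In `CS[C@@H]1[CH:5]=[N:2][N:7]=[C:3](C)C1`, a monocyclic six-membered ring, C3-N7 rises to a double bond, C5-N2 rises to a double bond, and N2-N7 drops to a single bond; C3 now bears its methyl group and C5 its hydrogen on carbon-nitrogen double bonds. The geometries come from B3LYP-D3(BJ)/def2-SVP; the barriers, electronic energies in the gas phase, count from the reactant at its lowest located minimum. From B3LYP-D3(BJ)/def2-SVP to B3LYP-D3(BJ)/def2-TZVP this step's barrier goes from 8.3 kcal/mol to 7.1 kcal/mol: by -1.2 kcal/mol. Among the 376 steps of its class computed alike the median move is -1.3 kcal/mol; between -1.5 kcal/mol and -1.1 kcal/mol lie eight of ten: this step lies inside that span. For a next step of this class computed alike, add the class's median to its barrier at B3LYP-D3(BJ)/def2-SVP and allow 0.2 kcal/mol either way for the barrier at B3LYP-D3(BJ)/def2-TZVP: the sum lay that near in eight of ten or more of the steps counted. If nothing is added, this step's barrier at B3LYP-D3(BJ)/def2-SVP is 1.2 kcal/mol off the one at B3LYP-D3(BJ)/def2-TZVP; once the median is added the distance is 0.1 kcal/mol (the sum: 7.0 kcal/mol): within the allowance. The 376 steps counted include this step.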